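In `Cc1ccc(/[C:1](=[N:2]\C)[N:8]=[N+:4]=[N-:7])cc1>>Cc1ccc(-[c:1]2[n:2](C)[n:7][n:4][n:8]2)cc1` the bond that has to be made is N2-N7, and no bond has to be broken. As drawn, from left to right, this step is an azide-tetrazole ring closure. The reactant is one open-chain molecule. C1 carries a para-tolyl group and is joined to N2 by a double bond and to N8 by a single bond. N2 carries a methyl group, which makes it the nitrogen of an imine. N8 is the inner end of the azide chain of N8, N4 and N7, drawn with two adjacent double bonds, a formal positive charge on the central N4 and a formal negative charge on the terminal N7. The new bond N2-N7 joins the imine nitrogen to this terminal nitrogen and closes a five-membered ring of C1, N2, N7, N4 and N8. In the drawn product N2-C1 and N8-N4 drop to single bonds, C1-N8 rises to a double bond, and neither N4 nor N7 bears a formal charge. The methyl group and the para-tolyl group now stand on neighbouring ring atoms, N2 and C1. Barriers are told in electronic energy, at B3LYP-D3(BJ)/def2-SVP; the structures are the gas-phase ones throughout, and a solvent model is laid on them in single-point calculations; as its zero a barrier has the reactant at its lowest located minimum. From the gas phase to a conductor-like polarizable continuum model of acetonitrile this step's barrier goes from 13.0 kcal/mol to 12.3 kcal/mol, and the shift is -0.7 kcal/mol. In the class as counted, 414 steps, a median shift of -1.2 kcal/mol is found, and a span of -1.8 kcal/mol to -0.5 kcal/mol for eight of ten; this step is one of the counted; it lies within that span. If a further step of this class is in question, to get the barrier in the conductor-like model of acetonitrile, take 1.2 kcal/mol off the one in the gas phase, plus or minus 0.7 kcal/mol, the farthest that the span runs from its median; the margin tells how well the one medium's barrier can stand in for the other's, nothing on the continuum model's accuracy; at 0.7 kcal/mol the margin is over half of the median's 1.2 kcal/mol: the rule says which way the barrier shifts rather than how far. On the present step 13.0 kcal/mol less 1.2 kcal/mol comes out at 11.8 kcal/mol; computed in the conductor-like model of acetonitrile, the barrier is 12.3 kcal/mol, and that leaves 0.5 kcal/mol, inside the margin; without the 1.2 kcal/mol of the rule the gap is 0.7 kcal/mol.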